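In `O=[S@:5](c1c(F)c(F)c(F)c(F)c1F)[O:4][CH2:1][CH:8]=[CH2:2]>>O=[S:5](c1c(F)c(F)c(F)c(F)c1F)([CH2:2][CH:8]=[CH2:1])=[O:4]`, the bond C2-S5 has to form and the bond C1-O4 has to break. The step drawn here, read from left to right, is a [2,3] rearrangement of an allyl sulfinate to an allyl sulfone. The reactant `[CH2:2]=[CH:8][CH2:1][O:4][S@:5](=O)c1c(F)c(F)c(F)c(F)c1F` is a sulfinate ester: S5 carries one doubly bonded oxygen, the singly bonded O4 and a pentafluorophenyl group, whose ring of six carbons bears fluorine on each of the five positions other than the one joined to sulfur. S5 is drawn with a defined configuration, and it is the one stereocentre in the molecule. O4 links S5 to the allyl chain, in which C1 is a methylene carbon, C8 a methine carbon and C2 the terminal methylene carbon of the double bond between C8 and C2. Along the chain, C2 stands three bonds from O4 and four from S5. S5, O4, C1, C8 and C2 are the reacting atoms, and at the saddle point they form a ring of five atoms. In the product `[CH2:1]=[CH:8][CH2:2][S:5](=O)(=[O:4])c1c(F)c(F)c(F)c(F)c1F`, the new bond C2-S5 joins the allyl chain to sulfur through carbon. C2-C8 drops to a single bond, C8-C1 rises to a double bond, and C1 is now the terminal methylene carbon. O4-S5 rises to a double bond, and O4 now bears sulfur alone. S5 bears two doubly bonded oxygens, the pentafluorophenyl group and C2. The geometries come from B3LYP-D3(BJ)/def2-SVP; the barriers, electronic energies in the gas phase, count from the reactant at its lowest located minimum. This step's barrier is 36.5 kcal/mol at B3LYP/def2-SVP and 37.2 kcal/mol at B3LYP-D3(BJ)/def2-SVP: it moves by +0.7 kcal/mol. The moves of 98 steps computed alike in its class have the median -1.2 kcal/mol; between -2.2 kcal/mol and +0.3 kcal/mol fall eight of ten moves: this step lies over the upper end of that span. In size the class's median move, -1.2 kcal/mol, stays under the allowance, so the allowance matters more; take what B3LYP/def2-SVP gives for the barrier of a next step computed alike, add the class's median, and the result estimates the B3LYP-D3(BJ)/def2-SVP barrier within an allowance of 1.5 kcal/mol: no fewer than eight of ten counted steps lay within the allowance. With no median added, this step's two barriers, 36.5 kcal/mol and 37.2 kcal/mol, are 0.7 kcal/mol apart; counting the median in, the sum is 35.3 kcal/mol, the distance 1.9 kcal/mol: outside the allowance; on this step the median added makes the miss larger, not smaller. This step is one of the 98 steps counted.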